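The forecaster thought first of a ring that splits in two. The starting material `C[Si](C)(C)O[C@H:8]1[CH2:5][N:4](C)[C:7]1=O` is a four-membered lactam with a methyl group on N4, a carbonyl group at C7 and a trimethylsiloxy group on C8. The products are `C[N:4]=[C:7]=O` and `C[Si](C)(C)O[CH:8]=[CH2:5]`. To get there, C8-C7 breaks and C5-N4 breaks, and the two ring bonds that stay, C8-C5 and N4-C7, each end up drawn as double bonds.

The forecaster reasoned that stretching two sigma bonds at once would be costly, and that opening the small ring would repay only part of that cost. It expected the oxygen lone pair of the siloxy group to steady whatever positive or radical character might develop at C8. It also expected the carbonyl oxygen to let C7 carry negative character. The forecaster concluded that C8-C7 should therefore be stretched the furthest at the saddle point, and that C5-N4 should be only moderately stretched there. The forecaster thought the siloxy group would bring the barrier down somewhat relative to an unsubstituted lactam. Since two sigma bonds are traded for two pi bonds, the forecaster expected the fragmentation to cost energy overall, and it inferred that the transition state should lie on the product side, with both fragments already recognizable.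

Now the calculation, geometry before anything else. The ring starts with C8-C7 measuring 1.55 Å at the reactant end of the path and C5-N4 measuring 1.46 Å. The optimised saddle point, with a single imaginary frequency of 503i cm-1, has C8-C7 measuring 1.75 Å at the transition state. For this carbon-carbon distance, the forecast of 2.20 Å for C8-C7 was 0.45 Å too long. Across the ring, the same structure shows C5-N4 measuring 2.28 Å. The forecast of 1.90 Å for C5-N4 was 0.38 Å too short.

Next question for my notes: how far has each bond come in electronic terms? A word on definitions: the charges are IAO charges and the bond orders are of Wiberg's kind, in the IAO basis, at B3LYP-D3(BJ)/def2-SVP. At the saddle point, the bond order of C8-C7 at the transition state, 0.58, is larger than that of C5-N4, 0.28. The two bonds that stay in the fragments show up as C8-C5 with a bond order of 1.23 at the transition state and N4-C7 with a bond order of 1.45. In terms of progress, C8-C7 has made 35% of its change in bond order, while C5-N4 has made 72% of its change in bond order. The motion along the imaginary mode is shared out differently: C8-C7 makes up 75% of the stretching of the two breaking bonds in the imaginary mode. Charges are worth a look on the nitrogen: the calculation has N4 with a charge of -0.17 e at the reactant end of the path and N4 with a charge of -0.39 e at the transition state. For C8, the carbon that bears the siloxy group, it has C8 with a charge of 0.06 e at the reactant end of the path and C8 with a charge of 0.06 e at the transition state. Regarding the shape of the path, the path runs in one stage. Averaging over the pair, the two breaking bonds have made 53% of their change in bond order on average at the transition state. On where that puts the saddle point along the path, the blind forecast that the transition state would be late does not hold: this is a central transition state.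

Last, the energies. Convention to remember: what follows is electronic energy at ωB97M-V/def2-TZVP on geometries from B3LYP-D3(BJ)/def2-SVP in the gas phase wherever nothing else is named, with each barrier counted from the reactant at its lowest located minimum. The two sides of the reaction are separated by a 15.4 kcal/mol reaction energy in electronic energy between the separate, relaxed molecules of the two sides at ωB97M-V/def2-TZVP//B3LYP-D3(BJ)/def2-SVP in the gas phase. A check on the medium, polar end: going from the gas phase to the SMD (solvation model based on density) continuum model of acetonitrile at B3LYP-D3(BJ)/def2-SVP, in electronic energy, moves the barrier, counted from the reactant at its lowest located minimum, by 0.0 kcal/mol, which counts as about the same. Same check at the other end: going from the gas phase to the SMD (solvation model based on density) continuum model of toluene at B3LYP-D3(BJ)/def2-SVP, in electronic energy, moves the barrier, counted from the reactant at its lowest located minimum, by 0.8 kcal/mol, which counts as about the same. A look at the triple-zeta hybrid result yields a barrier in electronic energy above the reactant at its lowest located minimum at PBE0-D3(BJ)/def2-TZVP//B3LYP-D3(BJ)/def2-SVP in the gas phase that comes to 59.0 kcal/mol. The number to keep is a barrier in electronic energy above the reactant at its lowest located minimum at ωB97M-V/def2-TZVP//B3LYP-D3(BJ)/def2-SVP in the gas phase that comes to 59.2 kcal/mol. Set against it, the blind forecast of 47.0 kcal/mol for the barrier in electronic energy above the reactant at its lowest located minimum at ωB97M-V/def2-TZVP//B3LYP-D3(BJ)/def2-SVP in the gas phase was 12.2 kcal/mol too low.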